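`O=S(=O)(c1ccccc1)[CH:4]=[N+:3]=[N-:7].C/[CH:5]=[CH:8]\C=O`

A benzenesulfonyl group and one hydrogen sit on C4 in `O=S(=O)(c1ccccc1)[CH:4]=[N+:3]=[N-:7].C/[CH:5]=[CH:8]\C=O>>C[C@@H:5]1[C@H:4](S(=O)(=O)c2ccccc2)[N:3]=[N:7][C@@H:8]1C=O`, while a methyl group sits on C5 and a formyl group on C8. As drawn, from left to right, this step is a 1,3-dipolar cycloaddition of a diazo compound to an alkene.

What is the first molecule? It is a diazo compound whose carbon, C4, bears the sulfur of the benzenesulfonyl group. The chain of reacting atoms runs from C4 through N3 to N7, drawn with a double bond from C4 to N3 and another from N3 to N7. N3 carries a formal positive charge and N7 a formal negative charge.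

What is the second molecule? It is an unsaturated aldehyde of four carbons. C5 and C8 are joined by a double bond, with the methyl group and the formyl group drawn cis across it. The formyl carbon is bonded directly to C8, which places the carbon-oxygen double bond next to the reacting alkene.

Which bonds change? Two new bonds form: C4-C5 joins the diazo carbon to the alkene carbon bearing the methyl group, and N7-C8 joins the end nitrogen to the alkene carbon bearing the formyl group. C4-N3 drops to a single bond, and C5-C8 drops to a single bond. At the saddle point the reacting atoms form a ring of five atoms, and the formyl group is turned s-cis to the reacting C5-C8 double bond.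

What is new in the product? It has a five-membered ring in which N3 and N7 are drawn doubly bonded, with no formal charges. C4, C5 and C8 are now three stereocentres, each keeping its hydrogen and its group.

The geometries come from B3LYP-D3(BJ)/def2-SVP; the barriers, electronic energies in the gas phase, count from the separated molecules. From M06-2X/def2-TZVP to ωB97M-V/def2-TZVP this step's barrier goes from 17.4 kcal/mol to 16.0 kcal/mol: by -1.4 kcal/mol. The class's own record, 633 steps computed alike: a median move of -1.5 kcal/mol, eight of ten from -2.0 kcal/mol to -0.9 kcal/mol: this step lies inside that span. What to allow for on a next step of this class computed alike: 0.6 kcal/mol around the barrier at M06-2X/def2-TZVP with the class's median added, as in eight of ten or more of these steps. For this step too the sum came within the allowance: 15.9 kcal/mol, 0.1 kcal/mol from its barrier at ωB97M-V/def2-TZVP.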